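`C=C/[CH:3]=[N+:1](/C)[CH2-:9].COC[N:7]=[CH2:8]`

One group changes between these two reactions: the vinyl group on C3 of the dipole `C=C/[CH:3]=[N+:1](/C)[CH2-:9]` gives way to the cyano group on C3 of `C/[N+:1]([CH2-:9])=[CH:3]/C#N`. The partner, the imine `COC[N:7]=[CH2:8]`, is the same in both. Drawn out for the vinyl member, the reaction is `C=C/[CH:3]=[N+:1](/C)[CH2-:9].COC[N:7]=[CH2:8]>>C=C[C@@H:3]1[N:1](C)[CH2:9][CH2:8][N:7]1COC`.

Read the atoms off that drawing. The dipole has C3 and C9 at its two ends and N1 in the middle. The imine offers N7 and C8. C3 bonds to N7, C9 bonds to C8, and a ring of five atoms closes: C3, N1, C9, C8 and N7. N1-C3 and N7-C8 each drop to a single bond. The group that changes stands directly on C3, an atom that gains a new bond. C9, the other bonding end of the dipole, sits two bonds away from C3, through N1.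

That leaves plain questions. How high is the barrier in each member? Does the swap show up at C3, where it was made, or also at C9? How do the two new bonds compare at the transition state? Where does each reaction end?

What follows is electronic energy at ωB97M-V/def2-TZVP on geometries from B3LYP-D3(BJ)/def2-SVP in the gas phase, with each barrier counted from the separated molecules, wherever nothing else is named. Each member's transition state is the exo one; the endo paths are not compared here. In the calculation, going from the vinyl member to the cyano member raises the barrier in electronic energy above the separated molecules at ωB97M-V/def2-TZVP//B3LYP-D3(BJ)/def2-SVP in the gas phase by 6.2 kcal/mol, from -1.4 kcal/mol to 4.8 kcal/mol.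

Now to the two transition states, each taken on its own terms. The bond orders are of Wiberg's kind, in the IAO basis and the charges are IAO charges, at B3LYP-D3(BJ)/def2-SVP. Where on the path do they stand? The calculation finds that the transition state is early in both members.

Begin where the group was changed, at the carbon that joins N7. There, the charge on C3 at the transition state of the cyano member, -0.14 e, is more negative than that at the transition state of the vinyl member, -0.08 e. Across the dipole, at its other bonding end, the charge on C9 at the transition state of the vinyl member, -0.25 e, is more negative than that at the transition state of the cyano member, -0.22 e.

Which of the two new bonds has come further? Taking the vinyl structure on its own, at the transition state of the vinyl member, C3-N7 is less advanced than C9-C8. How evenly do the bonds change? Computed for the pair, the synchronicity at the transition state of the vinyl member, 0.61, is smaller than that at the transition state of the cyano member, 0.70. For overall progress, the two members are about the same in the mean share of their change in bond order that the two forming bonds have made, the charge on N7 and the charge on C8, all at the transition state.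

At the product end of the step, the reaction energy in electronic energy between the separate, relaxed molecules of the two sides at ωB97M-V/def2-TZVP//B3LYP-D3(BJ)/def2-SVP in the gas phase for the cyano member, -55.8 kcal/mol, is higher than that for the vinyl member, -63.2 kcal/mol. A second pair of barriers closes the comparison: the barrier in electronic energy above the separated molecules at B3LYP-D3(BJ)/def2-SVP in the gas phase for the vinyl member, -5.5 kcal/mol, is lower than that for the cyano member, 1.3 kcal/mol.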